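Step to work through, structures on the table: `C[C@H](c1c(Cl)ccc(F)c1Cl)Oc1c[nH:1][c:3](=[O:6])c(-c2nc3ccc(C(NCCN(C)C)=O)cc3[nH]2)c1.[OH2:5]>>c1c(cc(-c2nc3ccc(C(NCCN(C)C)=O)cc3[nH]2)[c:3]([n:1]1)[OH:6])O[C@H](C)c1c(c(ccc1Cl)F)Cl.[OH2:5]`. Left side. N1 carries H1 and sits in the ring beside C3, and C3 carries O6 as its carbonyl oxygen. The other ring neighbour of N1 is a ring carbon with one hydrogen on it. The other ring neighbour of C3 bears a fused bicyclic group with two nitrogens of its own, and that group's benzene ring carries an amide side chain ending in a dimethylamino group. The ether oxygen stands on the ring carbon next but one to N1, and it links the ring to a carbon bearing a methyl group and a benzene ring with two chlorines and a fluorine. The water oxygen O5 carries H5.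

Right side. O6 carries the former H5, N1 bears no hydrogen, and O5 carries the former H1 in place of H5. So O6-H5 and H1-O5 form, while N1-H1 and H5-O5 break. C3-O6 drops to a single bond.

The change drawn is a proton shift from a nitrogen to the oxygen of the carbonyl group beside it, with water carrying the proton.

Open questions. At the saddle point, how far does H5 sit from O6 and from O5? How far does H1 sit from N1 and from O5? How far has each bond changed there? How high is the barrier, and where does the step come out?

The saddle point shows an O6-H5 distance of 1.20 Å and H1-O5 at 1.26 Å and N1-H1 at 1.24 Å and H5-O5 at 1.23 Å at the saddle point. Which of the forming bonds is the longer one? H1-O5 at the transition state, 1.26 Å, is longer than O6-H5, 1.20 Å. For scale, the breaking bonds have N1-H1 at 1.02 Å at the start of the path and an H5-O5 distance of 0.98 Å at the reactant end. The forming bonds have O6-H5 measuring 0.98 Å at the product end and an H1-O5 distance of 0.98 Å at the product end of the path.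

Now the electronic picture of the same structure. A note on terms: the bond orders are Wiberg values, computed with GFN2-xTB. The forming bonds appear as O6-H5 with a bond order of 0.43 in the transition structure and H1-O5 with a bond order of 0.41. The breaking bonds appear as N1-H1 with a bond order of 0.47 and H5-O5 with a bond order of 0.42. The carbonyl carbon and its oxygen appear as C3-O6 with a bond order of 1.28.

On to the energies, where the measure is gas-phase free energy (low modes after Grimme, 298 K, 1 atm), from the complex of the two partners. Geometries and energies were produced by OrbMol v2, a neural network potential. The potential aims to copy ωB97M-V with def2-TZVPD. A small network trained on related steps at the potential's target DFT level corrected the electronic energies. The step comes with a barrier of 12.6 kcal/mol. Its balance is an energy of reaction of 1.4 kcal/mol from one end of the path to the other, the products staying together as one complex. The start is one located arrangement of the partners, in one conformer, which need not be the lowest. Not drawn is a hydrogen bond at all three points, from a hydrogen on nitrogen that stays on its atom to O6. The thermal terms come from the uncorrected potential.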